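`[BH3-:6][NH3+:1].FC(F)[C:8](c1cccc(Cl)c1)=[O:2]`

Two bonds have to be made, H1-O2 and H6-C8, and two have to be broken, H1-N1 and B6-H6, in `[BH3-:6][NH3+:1].FC(F)[C:8](c1cccc(Cl)c1)=[O:2]>>[BH2:6][NH2:1].FC(F)[C@H:8](c1cccc(Cl)c1)[OH:2]`. As drawn, from left to right, this step is a transfer of two hydrogens from an amine borane to a carbonyl group.

On the left stands `[BH3-:6][NH3+:1]`. B6 and N1 are joined, N1 carries H1 and two other hydrogens, B6 carries H6 and two other hydrogens, and the formal charges are minus on B6 and plus on N1. Beside it stands `FC(F)[C:8](c1cccc(Cl)c1)=[O:2]`. C8 is the carbonyl carbon, double-bonded to O2, and it carries a difluoromethyl group and a chlorophenyl ring with the chlorine in the meta position.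

On the right stand `[BH2:6][NH2:1]` and `FC(F)[C@H:8](c1cccc(Cl)c1)[OH:2]`. In the first of these, B6 and N1 are joined, each carries two hydrogens, and neither has a formal charge. In the second, C8 bears the former H6, O2 bears the former H1, and the ring and the difluoromethyl group are on C8 as they were. C8-O2 drops to a single bond. H6 travels from B6 to C8, and H1 travels from N1 to O2. So each atom of the carbonyl group receives one hydrogen, and each comes from a different atom of the amine borane.

The drawings leave the path open, so on to the calculation. Conventions for these notes: what follows is electronic energy at B3LYP-D3(BJ)/def2-SVP in the gas phase wherever nothing else is named, with each barrier counted from the complex of the two partners. In the same way, by bond order is meant the Wiberg bond order in the IAO basis, by charge the IAO charge.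

Start with H1 and H6 and their four bonds: 1% into the stretch of the path in which the bonds change, the electronic energy at B3LYP-D3(BJ)/def2-SVP in the gas phase stands at 3.0 kcal/mol above the complex of the two partners; H1-O2 is 1.77 Å long (bond order 0.08), H6-C8 is 2.05 Å long (0.06), H1-N1 is 1.04 Å long (0.82), B6-H6 is 1.23 Å long (0.88).

Where does the transition state lie on that stretch? The transition state lies at 41% of the stretch of the path in which the bonds change.

How high is it? The calculation gives a 6.8 kcal/mol barrier in electronic energy above the complex of the two partners at B3LYP-D3(BJ)/def2-SVP in the gas phase. Beside it stands a 9.5 kcal/mol barrier in electronic energy above the complex of the two partners at ωB97M-V/def2-TZVP//B3LYP-D3(BJ)/def2-SVP in the gas phase.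

How far have the bond changes come at that saddle point? Judged by how far the bond changes have come at the transition state, 35% on average (under 40% early, over 60% late), the transition state is early; the per cent of the stretch says where it lies on the way, which is another measure.

Do H1-O2 and H1-N1 change together, or one after the other? Along the path H1-O2 and H1-N1 change together. Along the path the bonds change in one stage.

And the two bonds at H6, how do they stand at the transition state against the two bonds at H1? H6-C8 is further along than H1-O2 at the transition state, and at the transition state, B6-H6 is further along than H1-N1.

Where along the stretch do H6-C8 and B6-H6 each reach the middle of their change? H6-C8 reaches half of its change at 44% of the stretch of the path in which the bonds change, and B6-H6 reaches half of its change at 43% of that stretch.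

Then the same four bonds again, H1-O2, H6-C8, H1-N1 and B6-H6, at a second point: 75% into the stretch of the path in which the bonds change, the electronic energy at B3LYP-D3(BJ)/def2-SVP in the gas phase stands at 9.5 kcal/mol below the complex of the two partners; H1-O2 is 0.99 Å long (bond order 0.75), H6-C8 is 1.12 Å long (0.80), H1-N1 is 1.73 Å long (0.12), B6-H6 is 1.69 Å long (0.12).

Even so, at 75% of that stretch the path is not yet at its end: the energy there lies 11.7 kcal/mol above the minimum at the product end of the path. For the step as a whole the calculation gives a -21.2 kcal/mol reaction energy in electronic energy between the minima at the two ends of the path at B3LYP-D3(BJ)/def2-SVP in the gas phase.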